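`C=[C:1](C)[CH2:2]C[C:7](=O)[NH:8]N`

I start with the ring. Four atoms carry every change: C1, C2, C7 and N8. At the saddle point they close a ring of four atoms. I write the reactant down with its labels, `C=[C:1](C)[CH2:2]C[C:7](=O)[NH:8]N`. It is an open chain. C1 is the alkene carbon that bears the methyl group. C2 is the methylene next to it. One further methylene links C2 to C7, the carbonyl carbon. N8 sits on C7 and carries the terminal amino group.

Now the products. One is `O=[C:7]1C[CH2:2]1`, a ring of three carbons with the carbonyl group in it. The other is `C=[C:1](C)[NH:8]N`, where the nitrogen now sits on the alkene carbon.

I take stock of the bonds. C2-C7 forms. N8-C1 forms. C2-C1 breaks. N8-C7 breaks. Two partners swap across the ring. C2 gives up C1 and takes C7. N8 gives up C7 and takes C1.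

My questions are these. Do the four bonds change together or one after the other? Where on the path does the transition state lie? How high is the barrier?

I need conventions for what comes next. On the bonds, by bond order is meant the Wiberg bond order in the IAO basis, by charge the IAO charge. On the energies, what follows is electronic energy at B3LYP-D3(BJ)/def2-SVP in the gas phase wherever nothing else is named, with each barrier counted from the minimum at the reactant end of the path.

I walk in from the reactant end and stop at a point on the climb. I look at all four distances, and I ask how near N8 stands to C1 while it still holds C7. 24% into the stretch of the path in which the bonds change, the electronic energy at B3LYP-D3(BJ)/def2-SVP in the gas phase stands at 91.8 kcal/mol above the minimum at the reactant end of the path; C2-C7 is 2.28 Å long (bond order 0.04), N8-C1 is 1.58 Å long (0.75), C2-C1 is 1.96 Å long (0.66), N8-C7 is 1.51 Å long (0.85).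

Next I want the top. As for its place, the transition state comes at 36% of the stretch of the path in which the bonds change. I keep my eye on C2 there, which sits between its old partner and its new one. 36% into the stretch of the path in which the bonds change, the electronic energy at B3LYP-D3(BJ)/def2-SVP in the gas phase stands at 95.9 kcal/mol above the minimum at the reactant end of the path; C2-C7 is 2.23 Å long (bond order 0.17), N8-C1 is 1.50 Å long (0.89), C2-C1 is 2.24 Å long (0.36), N8-C7 is 1.56 Å long (0.77).

That top is the height I asked about. The climb comes out as a barrier of 95.9 kcal/mol in electronic energy above the minimum at the reactant end of the path at B3LYP-D3(BJ)/def2-SVP in the gas phase. On the same geometries the second method returns a barrier of 99.3 kcal/mol in electronic energy above the minimum at the reactant end of the path at ωB97M-V/def2-TZVP//B3LYP-D3(BJ)/def2-SVP in the gas phase.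

Now the sequence. I take the two bonds at the nitrogen. Computed, along the path N8-C7 lags behind N8-C1. Then I take the two bonds at C2. There, along the path C2-C7 lags behind C2-C1. How many stages does this make? In the calculation the path has a single stage.

One stop is left, the product end of the stretch. I look at the small ring and at the distance from N8 to the carbonyl carbon. 100% into the stretch of the path in which the bonds change, the electronic energy at B3LYP-D3(BJ)/def2-SVP in the gas phase stands at 60.5 kcal/mol above the minimum at the reactant end of the path; C2-C7 is 1.48 Å long (bond order 0.97), N8-C1 is 1.41 Å long (1.07), C2-C1 is 3.03 Å long (0.00), N8-C7 is 2.23 Å long (0.20).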